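`O=C(c1cccc[c:8]1-[c:4]1[n:6][o:1][c:7](=O)[o:3]1)C(F)(F)F`

On the benzene ring of the reactant, two neighbouring carbons carry the substituents: C8 is bonded to C4 of a five-membered heterocycle, and the adjacent ring carbon bears a trifluoroacetyl group, a ketone carbonyl flanked by the trifluoromethyl group. The step as drawn is `O=C(c1cccc[c:8]1-[c:4]1[n:6][o:1][c:7](=O)[o:3]1)C(F)(F)F>>O=C(c1cccc[c:8]1[N:6]=[C:4]=[O:3])C(F)(F)F.O=[C:7]=[O:1]`. As drawn, from left to right, this step is a loss of carbon dioxide from a dioxazolone to an isocyanate (the Lossen type).

The five-membered ring of `O=C(c1cccc[c:8]1-[c:4]1[n:6][o:1][c:7](=O)[o:3]1)C(F)(F)F` runs from C4 through N6, O1, C7 and O3 back to C4. C4 stands between N6 and O3 and holds the aryl group through C8. N6 bears no substituent beyond its two ring neighbours, C4 and O1. C7 carries an exocyclic carbonyl oxygen in addition to its two ring oxygens, O1 and O3, and so is bonded to three oxygen atoms. The trifluoroacetyl group stands one bond away from C8; its carbonyl and its three carbon-fluorine bonds are unchanged on the two sides of the equation.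

Three bonds of the reactant break: C8-C4, N6-O1 and C7-O3. The last two are ring bonds, and they divide the heterocycle into two fragments, one holding C4, N6 and O3, the other holding O1, C7 and the exocyclic oxygen. One new bond forms, C8-N6, and C8 is thereby bonded to nitrogen in place of carbon. In `[O:3]=[C:4]=[N:6][c:8]1ccccc1C(=O)C(F)(F)F` C8 bears an isocyanate group, in which C4-O3 rises to a double bond beside the double bond from C4 to N6. O1-C7 rises to a double bond in `O=[C:7]=[O:1]`, where C7 also keeps its double bond to the former carbonyl oxygen.

Both barriers are electronic energies in the gas phase, counted from the reactant at its lowest located minimum, on geometries from B3LYP-D3(BJ)/def2-SVP. At B3LYP/def2-SVP this step's barrier is 39.8 kcal/mol, at B3LYP-D3(BJ)/def2-SVP 39.4 kcal/mol: a move by -0.4 kcal/mol. Eight of ten of the 132 steps of its class computed alike show a move between -0.5 kcal/mol and -0.1 kcal/mol, with a median of -0.3 kcal/mol: this step lies inside that span. For a next step of this class computed alike: add the class's median to the barrier at B3LYP/def2-SVP and allow for 0.2 kcal/mol: so near the sum came to the barrier at B3LYP-D3(BJ)/def2-SVP in eight of ten or more of these steps. For this step the sum is 39.5 kcal/mol and the barrier at B3LYP-D3(BJ)/def2-SVP 39.4 kcal/mol: 0.1 kcal/mol apart, within the allowance.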